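Let us put `C[C:9]#[N+:6][CH2-:3].C1CC[C:8](=[O:1])C1>>C[C:9]1=[N:6][CH2:3][O:1][C:8]12CCCC2` on the board and begin with the bonds we have to make: C9-C8 and C3-O1. Two bonds form, and on the right-hand side C8-O1 drops to a single bond and C9-N6 drops to a double bond. Now we read the atoms. C3 is the methylene end of the left-hand molecule and carries a formal negative charge, while its neighbour N6 carries a formal positive charge. On the other side of N6 sits C9, which bears the methyl group. The second molecule is a five-membered ring ketone, with C8 as its carbonyl carbon and O1 as its oxygen. The right-hand structure has a new five-membered ring of C9, N6, C3, O1 and C8, and C8 also belongs to the old ring.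

As drawn, from left to right, this step is a 1,3-dipolar cycloaddition of a nitrile ylide to a carbonyl group.

We have one set of structures to work with: the saddle point and the minima on both sides come from an optimisation at B3LYP-D3(BJ)/def2-SVP in the gas phase. Every other level here is a single point on those geometries. How high is the barrier at the geometry's own level? What do the other levels give on the same structures? And how large is the shift at each of them?

On this board, energies are given in electronic energy at B3LYP-D3(BJ)/def2-SVP in the gas phase, unless something else is named, and a barrier is counted from the separated molecules. For the geometry's own level, the calculation finds a barrier in electronic energy above the separated molecules at B3LYP-D3(BJ)/def2-SVP in the gas phase that comes to 3.7 kcal/mol. We write down next a barrier in electronic energy above the separated molecules at B3LYP/6-31G(d)//B3LYP-D3(BJ)/def2-SVP in the gas phase that comes to 9.8 kcal/mol. Then we turn to the remaining level, and there we have a barrier in electronic energy above the separated molecules at ωB97M-V/def2-TZVP//B3LYP-D3(BJ)/def2-SVP in the gas phase that comes to 5.6 kcal/mol.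

Now the reaction energies. The geometry's own level returns a -52.0 kcal/mol reaction energy in electronic energy between the separate, relaxed molecules of the two sides at B3LYP-D3(BJ)/def2-SVP in the gas phase. Beside it we place a -47.7 kcal/mol reaction energy in electronic energy between the separate, relaxed molecules of the two sides at B3LYP/6-31G(d)//B3LYP-D3(BJ)/def2-SVP in the gas phase. The third line on our board carries a -58.4 kcal/mol reaction energy in electronic energy between the separate, relaxed molecules of the two sides at ωB97M-V/def2-TZVP//B3LYP-D3(BJ)/def2-SVP in the gas phase.

Back to the barrier, where we set each of the two single-point levels against the geometry's own. In electronic energy in the gas phase, the change from B3LYP-D3(BJ)/def2-SVP to B3LYP/6-31G(d)//B3LYP-D3(BJ)/def2-SVP raises the barrier, counted from the separated molecules, by 6.1 kcal/mol. Taking the remaining level in the same way, in electronic energy in the gas phase, the change from B3LYP-D3(BJ)/def2-SVP to ωB97M-V/def2-TZVP//B3LYP-D3(BJ)/def2-SVP raises the barrier, counted from the separated molecules, by 1.9 kcal/mol.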